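`C1C[C:1]([CH-:2][N+:7](C2CC2)=[CH2:3])=[C:10]([CH3:4])C1>>C1C/[C:1](=[CH:2]/[N:7](C2CC2)[CH3:3])[C:10](=[CH2:4])C1`

`CC[N+:7](=[CH2:3])[CH-:2][C:1]1=[C:10]([CH3:4])CCC1>>CC[N:7]([CH3:3])/[CH:2]=[C:1]1/CCC[C:10]1=[CH2:4]`

The pair shown is made of two reactions of a single class: each time, from left to right as drawn, a [1,6] shift of hydrogen from a methyl group, cis to the dipole on the far carbon of the vinyl group, to the methylene end of a vinyl azomethine ylide, giving an N-methyl-1-aminodiene.

The group on N7 is the one change between the two structures: a cyclopropyl group in the cyclopropyl member, an ethyl group in the ethyl member. On the left-hand side of each reaction stands a five-membered carbon ring in which C1 and C10 are joined by a double bond. C10 carries the methyl carbon C4, and C1 carries C2, which bears a formal negative charge. C2 is bonded to N7, which bears a formal positive charge and is joined by a double bond to the methylene carbon C3. The right-hand side carries no formal charges. For both members, it has a C3-H4 bond that the left-hand side lacks, and the C4-H4 bond is gone. C4-C10 and C1-C2 are double bonds on the right-hand side, and C10-C1 and N7-C3 are single bonds there, so C4 is a methylene carbon and C3 a methyl carbon. The changed group is bonded to N7 on each side: on an atom whose bond to C3 changes, next to C2 and C3, and four bonds from C4.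

Either member's reaction energy is a difference between the reactant and the product, each at its lowest located minimum: right-hand side less left-hand side; lower means further towards the negative; at 1.0 kcal/mol or less apart, two reaction energies are too close to call; structures are not part of the comparison: reactants and products are those of B3LYP-D3(BJ)/def2-SVP, and so are the harmonic frequencies; the reaction energies compared come from the single level B3LYP-D3(BJ)/def2-SVP, for the gas phase; the conditions behind a free energy are an ideal gas at 1 atm for each molecule, and 298.15 K.

In electronic energy the reaction energy of the cyclopropyl member is -21.6 kcal/mol and that of the ethyl member -18.6 kcal/mol; the two differ by 3.0 kcal/mol, with the cyclopropyl member the lower.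

Taken in free energy, the reaction energy is -20.6 kcal/mol in the cyclopropyl member's case and -17.5 kcal/mol in the ethyl member's, so that the cyclopropyl member lies 3.1 kcal/mol lower.

The ethyl member's reaction energy less the cyclopropyl member's equals the energy of an exchange on paper, in which the ethyl member's reaction runs forwards and the cyclopropyl member's backwards.

On going from electronic energy to free energy the reaction energy of the cyclopropyl member shifts by +1.0 kcal/mol, the one of the ethyl member by +1.1 kcal/mol; the difference reads +3.0 kcal/mol in electronic energy and +3.1 kcal/mol in free energy and so changes by 0.1 kcal/mol.

From 63 reactions of this class 58 pairs were formed and counted: a reaction energy shifts by 1.4 kcal/mol in the median, a difference by 0.4 kcal/mol (sizes only); eight in ten differences change by 1.4 kcal/mol at most; 51 pairs can be ranked in electronic energy, and in free energy the ranking is unchanged in 48, reversed in none and lost, as too close, in 3; this pair was itself counted for the class.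

In the case of one more pair from this class, no correction is applied: the difference in electronic energy is taken over in free energy, and eight times out of ten that misses by 1.4 kcal/mol or less; in 48 of the 51 ranked pairs the lower member stays the same; a difference changes by 0.4 kcal/mol in the median, a reaction energy on its own shifts by 1.4 kcal/mol: at least twice as much; agreement between the two settings is counted; the accuracy of the harmonic treatment is a separate matter.

This pair's own difference changes by 0.1 kcal/mol between the two settings, within the rule's 1.4 kcal/mol; and the cyclopropyl member keeps the lower reaction energy from electronic energy to free energy.

How often such an estimate holds was counted on some computed cases of the class; for further cases it may hold less often.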